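Note to self, reading the drawing first: `C[CH:4]([CH:6]=O)[CH2:7][O:9]N>>C[CH:4]=[CH2:7].N[O:9][CH:6]=O`. C4 is a methine carbon carrying a methyl group, and its other two neighbours are C6, the carbon of a formyl group with its own hydrogen and its doubly bonded oxygen, and C7, a methylene. C7 carries O9, and O9 carries an amino group. The reactant `C[CH:4]([CH:6]=O)[CH2:7][O:9]N` is one neutral molecule with an aldehyde end and an alkoxyamine end, and the right side of the arrow shows two neutral molecules. A carbon-oxygen bond forms, a carbon-carbon bond breaks, a carbon-oxygen bond breaks and a carbon-carbon single bond becomes a double bond: this step and the other members of its class, steps that start from one molecule, taken from two public data sets and computed anew, share this pattern of bonds. Of a structure only the changing bonds, and which of them have an atom in common, decide on membership; 10 non-hydrogen atoms is the largest member's size. Now the same step by labels. C6 and O9 stand at the two ends of the chain that runs through C4 and C7, and at the saddle point the reacting atoms C4, C6, C7 and O9 form a ring of four atoms. C4-C6 breaks, and C7-O9 breaks. C6-O9 forms: in `N[O:9][CH:6]=O` the formyl carbon C6 bears O9 in place of C4, and O9, with its amino group, bears C6 in place of C7. C4-C7 rises to a double bond, giving propene, `C[CH:4]=[CH2:7]`, with the methyl group on C4 and C7 as the terminal methylene. The two barriers told here count from the minimum at the reactant end of the path; in this class one molecule passes through the saddle point; all at B3LYP-D3(BJ)/def2-SVP in the gas phase, the geometries and harmonic frequencies too. Vibrations keep half a quantum each even at absolute zero: the zero-point energy; its change on the way to the saddle point goes into the barrier. The electronic barrier of this step, 57.7 kcal/mol, becomes 55.3 kcal/mol with zero-point energy: the correction amounts to -2.4 kcal/mol. The class is counted over 325 steps: their median correction is -3.1 kcal/mol, and four in five of them fall between -4.3 kcal/mol and -2.0 kcal/mol; the step told here lies inside that range. To estimate a further step of this class, take 3.1 kcal/mol off its electronic barrier and expect to be within 1.2 kcal/mol, as for at least four in five counted steps. Applied here the rule yields 54.6 kcal/mol, the calculation 55.3 kcal/mol; that leaves 0.7 kcal/mol, which is inside the margin.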